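`NC(=O)O[CH:5]=[O:4].C=[CH2:1]`

Let us put the bonds on the board. C5-C1 forms, O4-H1 forms, and C1-H1 breaks. The drawn structures also show that C5-O4 drops to a single bond. The whole step reads `NC(=O)O[CH:5]=[O:4].C=[CH2:1]>>C=[CH:1][CH:5](OC(N)=O)[OH:4]`.

Now the groups. C5 is the formyl carbon of `NC(=O)O[CH:5]=[O:4]`. It carries its own hydrogen, the double bond to O4, and an oxygen that joins it to the carbamoyl group. C1 is one of the two carbons of `C=[CH2:1]`, and H1 is a hydrogen on it. The carbon-carbon double bond of the alkene is drawn in the product as well, so the vinyl group arrives whole on C5. The product `C=[CH:1][CH:5]([OH:4])OC(N)=O` is one molecule, with a hydroxyl group made of O4 and the former H1.

We write the four reacting atoms in a loop: C1, H1, O4, C5. They form a ring of four atoms at the transition state, and every edge of that ring is a bond that changes. That leaves us with questions. How close are the two carbons at the saddle point? Where does H1 sit between the carbon that gives it up and the oxygen that takes it? How does the saddle point compare with the two sides? And what does all this cost?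

The RGD1 data set reports no path followed from this saddle point at a DFT level; it assigned the saddle point to this reaction with a trained classifier. The saddle point and the energies are the set's: electronic energies at B3LYP-D3/TZVP in the gas phase, each side as the set optimised it, each molecule on its own. Ours, at B3LYP-D3(BJ)/def2-SVP on the set's geometries, are the bond orders (Wiberg, IAO basis) and the IAO charges.

We take the geometry as the opening question. The optimised saddle point has C5-C1 at 1.88 Å and O4-H1 at 1.36 Å and C1-H1 at 1.33 Å at the transition state. For the hydrogen, we ask how each of its two bonds has changed in bond order. On the bond to carbon, C1-H1 stands at 61% of its change in bond order. On the bond to oxygen, O4-H1 stands at 31% of its change in bond order. Setting these two side by side, C1-H1 is further along than O4-H1 at the transition state.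

Next the carbon-carbon contact. Here C5-C1 stands at 50% of its change in bond order at the transition state. The carbonyl bond in the same picture shows a C5-O4 bond order of 1.24.

Which side does the saddle point look like? Over the ring, on average the three forming and breaking bonds stand at 47% of their change in bond order, and this is a central transition state.

Only now do we ask about the height. The calculation gives a barrier above the separate reactants that comes to 72.4 kcal/mol. How do the two sides compare in energy? The step comes out with a -10.7 kcal/mol reaction energy. For the way back, the computed energies give an 83.1 kcal/mol reverse barrier above the product.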